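`C/[N+:9]([CH2-:7])=[CH:10]/[C:4](C)=[O:1].C/[CH:6]=[CH:3]\CC#N`

What does the group on C3 do in the pair of reactions `C/[N+:9]([CH2-:7])=[CH:10]/[C:4](C)=[O:1].C/[CH:6]=[CH:3]\CC#N>>C[N:9]1[CH2:7][C@H:6](C)[C@H:3](CC#N)[C@H:10]1[C:4](C)=[O:1]` and `C/[N+:9]([CH2-:7])=[CH:10]/[C:4](C)=O.C/[CH:6]=[CH:3]\C(F)(F)F>>C[N:9]1[CH2:7][C@H:6](C)[C@H:3](C(F)(F)F)[C@H:10]1[C:4](C)=O`, which carry a cyanomethyl and a trifluoromethyl group there?

In each reaction the alkene carbon C3 carries the varied group and the alkene carbon C6 carries a methyl group. The dipole `[CH2-:7]/[N+:9](C)=[CH:10]\[C:4](C)=[O:1]` has an acetyl group on C10, a methyl group on N9 and a methylene end at C7. Two bonds form, C10-C3 and C7-C6, and C3-C6 and N9-C10 each drop to a single bond. The product holds a five-membered ring with one nitrogen. The change therefore sits directly on an atom that gains a bond. In the cyanomethyl group a methylene carbon stands between C3 and the cyano group; in the trifluoromethyl group three fluorines stand on the carbon attached to C3.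

How high is the barrier in each member, and which new bond differs at the transition state? Unless the sentence names something else, read every energy as electronic energy at ωB97M-V/def2-TZVP on geometries from B3LYP-D3(BJ)/def2-SVP in the gas phase and every barrier as measured from the separated molecules. The members are compared by their endo transition states, and the exo ones are left out. In the calculation, from the trifluoromethyl member to the cyanomethyl member the barrier in electronic energy above the separated molecules at ωB97M-V/def2-TZVP//B3LYP-D3(BJ)/def2-SVP in the gas phase goes up by 3.2 kcal/mol, from 2.2 kcal/mol to 5.4 kcal/mol. Beside that pair of barriers stands a second pair: the barrier in electronic energy above the separated molecules at B3LYP-D3(BJ)/def2-SVP in the gas phase for the trifluoromethyl member, -3.8 kcal/mol, is lower than that for the cyanomethyl member, 0.3 kcal/mol.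

Now the two transition states, for which by bond order is meant the Wiberg bond order in the IAO basis, by charge the IAO charge, at B3LYP-D3(BJ)/def2-SVP. The varied group stands on C3. How long is C10-C3 in each member, and what charges sit on the other reacting carbons? In the optimised structures, the two members are about the same in the C10-C3 distance, the charge on C10, the charge on C7 and the charge on C6, all at the transition state. The other new bond is C7-C6, at the opposite end of the alkene. Here the calculation finds that C7-C6 at the transition state of the cyanomethyl member, 2.14 Å, is shorter than that bond at the transition state of the trifluoromethyl member, 2.22 Å. What charge does C3 itself hold? On this atom, the charge on C3 at the transition state of the cyanomethyl member, -0.16 e, is more positive than that at the transition state of the trifluoromethyl member, -0.24 e.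

How do the two new bonds stand within each member? At the transition state of the cyanomethyl member, C10-C3 is less advanced than C7-C6. In the other member, C10-C3 at the transition state of the trifluoromethyl member, 2.54 Å, is longer than C7-C6, 2.22 Å. Where do these saddle points lie along the path? By the computed bond changes, the transition state is early in both members. Where does the step end? In the calculation, the reaction energy in electronic energy between the separate, relaxed molecules of the two sides at ωB97M-V/def2-TZVP//B3LYP-D3(BJ)/def2-SVP in the gas phase for the trifluoromethyl member, -58.7 kcal/mol, and that for the cyanomethyl member, -58.6 kcal/mol, are about the same.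

And the barrier beside the C7-C6 distance at the transition state?

In this pair the lower barrier in electronic energy above the separated molecules at ωB97M-V/def2-TZVP//B3LYP-D3(BJ)/def2-SVP in the gas phase goes with the longer C7-C6 distance at the transition state.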